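In `N#Cc1cccc([C:6]2=[CH:3][CH2:8][C:1](=O)[O:5][CH2:9]2)c1>>N#Cc1cccc([C:6]([CH:3]=[CH2:8])=[CH2:9])c1.O=[C:1]=[O:5]`, a benzene ring sits on C6 and carries a cyano group meta to that attachment, while C1 bears a carbonyl oxygen beside the ring oxygen O5. The step drawn here, read from left to right, is a retro-hetero-Diels-Alder loss of carbon dioxide from a 3,6-dihydro-2-pyranone to a diene. The reactant `N#Cc1cccc([C:6]2=[CH:3][CH2:8][C:1](=O)[O:5][CH2:9]2)c1` is a cyclic ester with a six-membered ring made up of C6, C3, C8, C1, O5 and C9. C1 and O5 belong to the ester group. C9 is a methylene carbon that links O5 to the alkene carbon C6. C8 is another methylene carbon, bonded to the alkene carbon C3 on one side and to the carbonyl carbon C1 on the other. C3 carries one hydrogen and C6 carries none. Two bonds break, C8-C1 and C9-O5, one at each end of the O5-C1 link, and the ring opens. O5-C1 rises to a double bond, and C1 leaves with its two oxygens as carbon dioxide, `O=C=O`. C8-C3 rises to a double bond, as does C6-C9, and C3-C6 drops to a single bond. The four carbons C8, C3, C6 and C9 make up the chain of the diene `N#Cc1cccc([C:6]([CH:3]=[CH2:8])=[CH2:9])c1`, with C8 and C9 as its methylene ends and C3 and C6 as its inner carbons. All barriers rest on electronic energies from B3LYP-D3(BJ)/def2-SVP; every barrier is taken from the reactant at its lowest located minimum; the structures are the gas-phase ones throughout, and a solvent model is laid on them in single-point calculations. In the gas phase this step's barrier is 41.5 kcal/mol; in a conductor-like polarizable continuum model of toluene it is 40.8 kcal/mol, a shift of -0.7 kcal/mol with the change of medium. Taking the 493 counted steps of the class together, the shift of the barrier has -1.2 kcal/mol as its median and -2.2 kcal/mol to -0.4 kcal/mol as the span of eight in ten; this step is one of the counted; it lies within that span. When a further step of the class is taken up, the barrier in the gas phase less 1.2 kcal/mol serves as the estimate of the one in the conductor-like model of toluene; the margin that goes with the estimate is 1.0 kcal/mol (so far does the span reach from its median); what the margin covers is the shift's spread among the counted steps, not a model's error; the margin of this class is larger than half of its median shift (1.0 kcal/mol against 1.2 kcal/mol): in eight of ten counted steps the barrier shifts the same way, by -2.2 kcal/mol at one end and -0.4 kcal/mol at the other. Worked through for this step, 41.5 kcal/mol less 1.2 kcal/mol equals 40.3 kcal/mol; the barrier computed in the conductor-like model of toluene is 40.8 kcal/mol; the two lie 0.5 kcal/mol apart, inside the margin; had nothing been taken off, 0.7 kcal/mol would lie between the two.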